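In `C/[C:4](C(=O)C(F)(F)F)=[S+:2]\[O-:9].FC(F)C[C:5]#[CH:1]>>C[C@@:4]1(C(=O)C(F)(F)F)[S:2][O:9][C:5](CC(F)F)=[CH:1]1`, the bonds to be made are C4-C1 and O9-C5. None is drawn as breaking outright, though C4-S2 drops to a single bond and the C1-C5 triple bond of the alkyne is a double bond in the product. On the left, C4 carries a methyl group and a carbonyl group bearing a trifluoromethyl group, and it is double-bonded to S2. S2 holds O9, with a formal positive charge on S2 and a formal negative charge on O9. In the alkyne, C5 carries a methylene group ending in a difluoromethyl group, and C1 carries hydrogen. The product holds a ring of five atoms: C4, S2, O9, C5 and C1.

As drawn, from left to right, this step is a 1,3-dipolar cycloaddition of a sulfine (a thiocarbonyl oxide) to an alkyne. This sulfine has two forms, and this step starts from the one with the larger group on carbon across from the oxygen; its barrier and reaction energy count from that form alone.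

The saddle point and the minima on both sides were optimised at B3LYP-D3(BJ)/def2-SVP in the gas phase. At the saddle point the reacting atoms form a ring of five atoms, and the arrangement is s-cis: the non-reacting carbonyl group on C4 has its oxygen on the same side of its bond to C4 as the double bond C4-S2. Every other level discussed here is a single point on those geometries. Two questions are open. How high is the barrier at each level, and what reaction energy comes with it? Which level is right stays outside this discussion, which concerns this one saddle point alone.

Unless something else is named, barriers are counted from the separated molecules and given in electronic energy, in the gas phase, at B3LYP-D3(BJ)/def2-SVP. The geometry's own level arrives at a barrier that comes to 11.8 kcal/mol above the separated molecules, in electronic energy at B3LYP-D3(BJ)/def2-SVP in the gas phase. Beside it stands a -62.2 kcal/mol reaction energy between the separate, relaxed molecules of the two sides, in electronic energy at B3LYP-D3(BJ)/def2-SVP in the gas phase.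

The basis set is the next thing to vary. A single point in a second basis set yields a barrier that comes to 11.3 kcal/mol above the separated molecules, in electronic energy at B3LYP-D3(BJ)/6-31G(d)//B3LYP-D3(BJ)/def2-SVP in the gas phase. The same single point carries a -60.9 kcal/mol reaction energy between the separate, relaxed molecules of the two sides, in electronic energy at B3LYP-D3(BJ)/6-31G(d)//B3LYP-D3(BJ)/def2-SVP in the gas phase. With B3LYP-D3(BJ)/def2-SVP as the reference, B3LYP-D3(BJ)/6-31G(d)//B3LYP-D3(BJ)/def2-SVP moves the barrier, counted from the separated molecules, by no more than 0.5 kcal/mol, in electronic energy in the gas phase: the two values count as about the same.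

Another functional, in another basis set, comes next, and the calculation there arrives at a barrier that comes to 19.9 kcal/mol above the separated molecules, in electronic energy at PBE0-D3(BJ)/def2-TZVP//B3LYP-D3(BJ)/def2-SVP in the gas phase. Its counterpart for the whole step is a -52.9 kcal/mol reaction energy between the separate, relaxed molecules of the two sides, in electronic energy at PBE0-D3(BJ)/def2-TZVP//B3LYP-D3(BJ)/def2-SVP in the gas phase. With B3LYP-D3(BJ)/def2-SVP as the reference, PBE0-D3(BJ)/def2-TZVP//B3LYP-D3(BJ)/def2-SVP gives a barrier, counted from the separated molecules, that is 8.1 kcal/mol higher, in electronic energy in the gas phase.

A third functional, in the basis set of the geometry's own level, brings a barrier that comes to 17.2 kcal/mol above the separated molecules, in electronic energy at ωB97X-D/def2-SVP//B3LYP-D3(BJ)/def2-SVP in the gas phase. For the whole step, this single point yields a -67.2 kcal/mol reaction energy between the separate, relaxed molecules of the two sides, in electronic energy at ωB97X-D/def2-SVP//B3LYP-D3(BJ)/def2-SVP in the gas phase. With B3LYP-D3(BJ)/def2-SVP as the reference, ωB97X-D/def2-SVP//B3LYP-D3(BJ)/def2-SVP gives a barrier, counted from the separated molecules, that is 5.4 kcal/mol higher, in electronic energy in the gas phase.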